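The question is which bonds change when the two molecules of this step meet, where on the path the transition state lies, and how high the barrier is. The step as drawn is `[CH:5]#[N+:3][CH2-:9].c1ccc(C[CH:2]=[CH2:1])cc1>>c1ccc(C[C@@H:2]2[CH2:9][N:3]=[CH:5][CH2:1]2)cc1`. The step drawn here, read from left to right, is a 1,3-dipolar cycloaddition of a nitrile ylide to an alkene.

At the reactant end of the path there are two partners. The first is a chain of three heavy atoms: C5, which bears one hydrogen, is triply bonded to N3, and N3 is joined to C9, a methylene end. In the second partner C1 is a terminal methylene carbon, doubly bonded to C2; C2 bears one hydrogen and a methylene group, and that group carries a phenyl ring. The atoms that have to meet are the two ends of the chain and the two carbons of the double bond. The labels pair them: C5 goes to C1, and C9 goes to C2. Thus C5-C1 forms, C9-C2 forms, and C1-C2 drops to a single bond.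

The product holds a five-membered ring with one nitrogen atom and four carbon atoms. Going round that ring, the atoms are C2, C9, N3, C5 and C1. In the ring C5 and N3 are doubly bonded, and the phenylmethyl group stands on C2.

Now the path itself, under one convention. Unless something else is named, an energy here is an electronic energy at B3LYP-D3(BJ)/def2-SVP in the gas phase, and a barrier is counted from the complex of the two partners. By bond order is meant the Wiberg bond order in the IAO basis.

Where does the transition state lie? The transition state comes at 37% of the stretch of the path in which the bonds change. The atoms to look at there are C5 and C1, and C9 and C2: at 37% of the stretch of the path in which the bonds change the electronic energy at B3LYP-D3(BJ)/def2-SVP in the gas phase is 9.8 kcal/mol above the complex of the two partners, with C5-C1 at 2.39 Å (bond order 0.26), C9-C2 at 2.47 Å (0.25).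

How far have the two forming bonds changed at that point? At the transition state the two forming bonds stand, on average, at 26% of their change in bond order; under 40% counts as early and over 60% as late, so it is early; the per cent of the stretch measures something else, the place on the way.

How high is the barrier? The calculation gives a 9.8 kcal/mol barrier in electronic energy above the complex of the two partners at B3LYP-D3(BJ)/def2-SVP in the gas phase. The same climb comes out as an 11.7 kcal/mol barrier in electronic energy above the complex of the two partners at ωB97M-V/def2-TZVP//B3LYP-D3(BJ)/def2-SVP in the gas phase. The path runs in one stage.

What are the lengths and bond orders of C5-C1 and C9-C2 beyond the transition state? At 97% of the stretch of the path in which the bonds change the electronic energy at B3LYP-D3(BJ)/def2-SVP in the gas phase is 49.2 kcal/mol below the complex of the two partners, with C5-C1 at 1.65 Å (bond order 0.95), C9-C2 at 1.78 Å (0.91).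

The path goes on beyond the point at 97% of that stretch: the energy there is still 17.7 kcal/mol above the minimum at the product end of the path. The step has a -66.9 kcal/mol reaction energy in electronic energy between the minima at the two ends of the path at B3LYP-D3(BJ)/def2-SVP in the gas phase.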